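`C[C:10]1=[CH:6][CH2:2][S:4](=O)(=O)[CH2:1][CH:3]=[C:7]1C#N>>C/[C:10]([CH:6]=[CH2:2])=[C:7](\C#N)[CH:3]=[CH2:1].O=[S:4]=O`

`C[C:10]1=[CH:6][CH2:2][S:4](=O)(=O)[CH2:1][CH:3]=[C:7]1c1ccncc1>>C/[C:10]([CH:6]=[CH2:2])=[C:7](\c1ccncc1)[CH:3]=[CH2:1].O=[S:4]=O`

The two reactions drawn here belong to one class: read from left to right, each is a cheletropic loss of sulfur dioxide from a 2,7-dihydrothiepine 1,1-dioxide to a hexa-1,3,5-triene whose middle double bond is cis along the chain.

The single change between the two structures is the group on C7: the cyano member carries a cyano group there, bound through its carbon, and the 4-pyridyl member carries a pyridine ring, bound through the ring carbon opposite the ring nitrogen. Each reactant is a seven-membered ring of six carbons and one sulfur, running from S4 through C2, C6, C10, C7, C3 and C1 and back to S4. S4 bears two oxygens, and C2 and C1 are the methylene groups on either side of it. The ring holds the double bonds C6-C10 and C7-C3, linked by the single bond C10-C7, and C10 carries a methyl group. In both reactions two bonds break, C2-S4 and C1-S4, and no bond forms between atoms that were apart. S4 leaves with its two oxygens as sulfur dioxide. The six ring carbons remain as an open chain, in which C2-C6, C10-C7 and C3-C1 each rise to a double bond, and C6-C10 and C7-C3 each drop to a single bond. The varied group sits on C7, an atom with no bond to sulfur but one that stands in both C10-C7 and C7-C3. C3 lies between C7 and C1, the atom that loses its bond to S4. In the triene, C1 and C2 are the terminal methylene groups, and the methyl group and the varied group stand on the two atoms of the middle double bond.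

Electronic energy and the gas phase hold for every barrier here; both levels are asked on one set of geometries, optimised at B3LYP-D3(BJ)/def2-SVP; either member's barrier starts from the reactant at its lowest located minimum; two barriers that lie 1.0 kcal/mol or less apart count as too close to call.

For the cyano member the barrier at B3LYP-D3(BJ)/def2-SVP is 21.3 kcal/mol, for the 4-pyridyl member it is 23.3 kcal/mol; the gap is 2.0 kcal/mol, and the lower barrier is the cyano member's.

At ωB97M-V/def2-TZVP, the cyano member has a barrier of 37.7 kcal/mol and the 4-pyridyl member one of 40.1 kcal/mol, a gap of 2.4 kcal/mol with the cyano member as the lower.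

Between B3LYP-D3(BJ)/def2-SVP and ωB97M-V/def2-TZVP the two barriers move by +16.4 kcal/mol (the cyano member) and +16.8 kcal/mol (the 4-pyridyl member); the gap between the two, counted as the 4-pyridyl member's barrier less the cyano member's, changes from +2.0 kcal/mol to +2.4 kcal/mol, by 0.4 kcal/mol.

With 128 pairs of 92 reactions of this class counted, barriers move by 17.0 kcal/mol in the median, gaps by 0.4 kcal/mol, each taken without its sign; in eight of ten pairs the gap moves by 0.6 kcal/mol at most; counted over the 67 pairs whose gap is called at B3LYP-D3(BJ)/def2-SVP: the same order at ωB97M-V/def2-TZVP in 59, the other order in none, too close to call in 8; the count holds this pair too.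

When a further pair of the class is taken up, the gap at ωB97M-V/def2-TZVP is usually found within 0.6 kcal/mol of the gap at B3LYP-D3(BJ)/def2-SVP; a single barrier is another matter: its median move, 17.0 kcal/mol, is at least twice the gap's, 0.4 kcal/mol; these numbers are on the change of level alone, not on how true either level is.

For this pair the gap's move is 0.4 kcal/mol: within the 0.6 kcal/mol of eight in ten; the pair's order holds: the cyano member has the lower barrier at B3LYP-D3(BJ)/def2-SVP and at ωB97M-V/def2-TZVP.

How often such an estimate holds was counted on some computed cases of the class; for further cases it may hold less often.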